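The bonds that have to be made and broken lie between the labelled atoms of `CO[B:7](OC)[CH2:5]/[CH:3]=[CH:4]\C.FC(F)(F)[CH:1]=[O:9]>>CO[B:7](OC)[O:9][C@H:1](C(F)(F)F)[C@H:4](C)[CH:3]=[CH2:5]`. One molecule is a dimethyl ester of a butenylboronic acid: boron B7 carries two methoxy groups and the methylene carbon C5, C5 is joined to C3, and C3 is double-bonded to C4, which bears a methyl group and one hydrogen. The other molecule is trifluoroacetaldehyde, whose carbonyl carbon C1 carries a trifluoromethyl group and one hydrogen and is double-bonded to oxygen O9. Two bonds form: C4-C1 joins the methyl-bearing alkene carbon to the carbonyl carbon, and B7-O9 joins boron to the carbonyl oxygen. One bond breaks: C5-B7 is lost. C3-C5 rises to a double bond, C4-C3 drops to a single bond, and O9-C1 drops to a single bond. The reacting atoms C1, C4, C3, C5, B7 and O9 form a ring of six atoms at the transition state, and its shape is a boat. In the product, C5 is the terminal methylene of a vinyl group on C4, B7 is bound to three oxygen atoms, and C1 and C4 are drawn as stereocentres joined to each other.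

A card (the numbers of one class's reactions, counted together) of this reaction's class rests on 37 reactions that we have computed ourselves; each is, as drawn, an allylboration of an aldehyde; all of them pair 2-allyl-1,3,2-dioxaborolane with an aliphatic aldehyde, or a dimethyl allylic boronate with an aliphatic aldehyde or oxazole-2-carbaldehyde; for each the path counted is the one that passes through a boat-shaped saddle point. The setting: electronic energy, ωB97M-V/def2-TZVP//B3LYP-D3(BJ)/def2-SVP, the gas phase; a barrier is measured from the separated molecules. The barriers on the card centre on a median of 11.7 kcal/mol and, for eight of ten, stay between 9.1 kcal/mol and 14.3 kcal/mol. On its own members, one left out at a time, the card's estimate errs by 1.8 kcal/mol on the mean and stays within two kcal/mol for 62% of them. The card's estimate for this reaction, made without it, comes to 11.7 kcal/mol. Calculated, this reaction's barrier is 13.6 kcal/mol. That lies inside the span of the card's middle eight tenths. The estimate stands 1.9 kcal/mol too low, which is about as large as the 1.8 kcal/mol that the card errs by on the mean. At the saddle point, C4-C1 measures 2.22 Å to 2.38 Å in eight of ten of the card's reactions, 2.27 Å by the card's estimate and 2.30 Å in the calculation; B7-O9 measures 1.52 Å to 1.62 Å in eight of ten of the card's reactions, 1.56 Å by the card's estimate and 1.70 Å in the calculation; C5-B7 measures 1.72 Å to 1.81 Å in eight of ten of the card's reactions, 1.77 Å by the card's estimate and 1.73 Å in the calculation.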